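In `FC(F)C[C:9]#[CH:4].C[BH:5]C>>C[B:5](C)[C:9](CC(F)F)=[CH2:4]`, C9 carries a methylene group joined to a carbon with two fluorines and a hydrogen, and C4, the end of the alkyne, carries one hydrogen. As drawn, from left to right, this step is a hydroboration of an alkyne by a free monomeric borane, boron and hydrogen adding to one side over four centres. The left side holds two molecules. One is the alkyne `[CH:4]#[C:9]CC(F)F`, with its triple bond between C9 and C4. The other is dimethylborane `C[BH:5]C`, in which B5 bears two methyl groups and the hydrogen H5. The right side holds one molecule, the alkene `[CH2:4]=[C:9](CC(F)F)[B:5](C)C`. Two bonds are new there: C9-B5 and C4-H5. One is gone: B5-H5, as H5 passes from boron to C4. C9-C4, a triple bond on the left, is a double bond on the right. C9 now bears the dimethylboryl group and the methylene group, and C4 bears two hydrogens, the former H5 and the one it started with. B5 has three carbons around it: two methyl groups and C9.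

Electronic energies in the gas phase are used throughout; only the level of the energy changes: the geometries are those of B3LYP-D3(BJ)/def2-SVP; a reaction energy is the difference between the separate, relaxed molecules of the two sides. This step's reaction energy is -54.6 kcal/mol at B3LYP-D3(BJ)/def2-SVP and -50.6 kcal/mol at ωB97M-V/def2-TZVP; the shift is +4.0 kcal/mol. In this class, with 104 steps counted, the same change of level shifts the reaction energy by +3.6 kcal/mol in the median, by +2.8 kcal/mol to +4.4 kcal/mol in eight of ten; this step, one of those counted, lies inside that span. As to a further step of the class, the reaction energy at ωB97M-V/def2-TZVP is estimated as the one at B3LYP-D3(BJ)/def2-SVP plus 3.6 kcal/mol, give or take 0.8 kcal/mol, that span's farthest reach from its median; what the margin covers is the shift's spread among the counted steps, not the error of either level. On this step: -54.6 kcal/mol plus 3.6 kcal/mol gives -51.0 kcal/mol; the calculation at ωB97M-V/def2-TZVP has -50.6 kcal/mol, a gap of 0.4 kcal/mol, inside the margin.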